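The bond that forms and the bond that breaks open this answer, and both lie in the step `[Pd+:7](<-[P:5](C)(C)c1ccccc1)([c:8]1cc(ccc1Nc1[n:3]c(c(cn1)C(NCC1CCOCC1)=O)C(F)(F)F)F)<-[OH:1][B-:4](O)([OH:6])[c:2]1ccc(F)cc1>>[Pd:7]([c:8]1cc(F)ccc1Nc1[n:3]c(c(C(NCC2CCOCC2)=O)cn1)C(F)(F)F)([c:2]1ccc(cc1)F)(<-[P:5](c1ccccc1)(C)C)<-[OH:1][B:4](O)[OH:6]`. The bond Pd7-C2 is completed, and C2-B4 is lost. The step is an aryl transfer from boron to palladium (a transmetalation). The drawing sets out the partners around the metal. Pd7 holds a fluorinated aryl ring through C8, and the same ring carries an amino link to a pyrimidine bearing a trifluoromethyl group and an amide. The phosphine is dimethylphenylphosphine, bound through P5. The last partner is a boronate that gives O1 to Pd7, and B4 carries hydroxy groups, O1 among them, along with a fluorophenyl ring through C2. That fluorophenyl ring is the group that moves. At the start C2 is bound to B4 and already reaches the fourth site on Pd7. A neural network potential, OrbMol v2, supplied both geometries and energies. The drawing leaves several questions open. How far does C2 stray from B4 at the saddle point, and how do the groups on Pd7 arrange themselves there? Does H6, on a hydroxy group of boron, reach N3 of the pyrimidine? What does the transfer cost in energy? The transferring carbon gives the geometry first. Pd7-C2 is 2.32 Å in the form it leaves, 2.15 Å at the transition state and 2.04 Å in the form it reaches. In the form it leaves C2-B4 is 1.66 Å, at the transition state 2.03 Å. Around the metal, the remaining contacts complete the picture. Pd7-C8 keeps the value 1.98 Å from start to end. Pd7-O1 is 2.15 Å in the form it leaves and 2.18 Å at the transition state. At the transition state the four atoms on Pd7 pair off, C2 across from P5 and O1 across from C8. At the transition state the angle P5-Pd7-C2 is 176°, in the form it reaches 177°. The angle C8-Pd7-C2 reads 91° at the transition state, against 100° in the form it leaves and 89° in the form it reaches. The potential's training target was ωB97M-V/def2-TZVPD, which it reproduces approximately. The hydroxy hydrogen answers the pyrimidine question. At the transition state the distance H6···N3 comes to 3.6 Å; it is 3.5 Å in the form it leaves and 2.0 Å in the form it reaches. The energies come last. The zero is the starting form, the scale gas-phase electronic energy. The transfer requires a climb of 11.2 kcal/mol to the saddle point. Only one starting conformer was followed. The second minimum sits 5.3 kcal/mol below the first, and the product of the step faces a return barrier of 16.5 kcal/mol. The earlier and later steps of the cycle were not computed.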